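`CC(C)/[CH:3]=[S+:6]/[O-:7].O=[N+]([O-])c1cccc([C:8]#[CH:1])c1`

Five atoms make up the ring of the reacting atoms at the saddle point: C3, S6 and O7 from one partner, C8 and C1 from the other. What are the two partners, and what do they become? The reaction as drawn is `CC(C)/[CH:3]=[S+:6]/[O-:7].O=[N+]([O-])c1cccc([C:8]#[CH:1])c1>>CC(C)[C@@H:3]1[S:6][O:7][CH:1]=[C:8]1c1cccc([N+](=O)[O-])c1`.

What does the sulfur partner bring? Its C3 carries an isopropyl group and one hydrogen, and it has a double bond to S6. S6 bears a formal positive charge, and O7, attached to it, a formal negative one. C3, S6 and O7 thus form a chain of three atoms with C3 and O7 at its ends.

And the other partner? Its C8 and C1 share a triple bond. C1 is the terminal carbon and has a hydrogen, while C8 carries the benzene ring, on which a nitro group stands meta to the alkyne.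

Which end meets which? In the product C3 is bonded to C8 and O7 to C1, so two bonds form: C3-C8 and O7-C1. The product as drawn holds a five-membered ring of C3, S6, O7, C1 and C8. C3-S6 drops to a single bond. C8-C1 drops to a double bond, which stays in the ring. The formal charges on S6 and O7 are gone in the product.

What stays in place? The isopropyl group stays on C3, the aryl ring stays on C8, and O7 stays on S6. C1 and C3 each keep their hydrogen. C3 ends up with four different substituents, and the product is drawn with one configuration there.

How high is the barrier of this step?

Energies are electronic, at B3LYP-D3(BJ)/def2-SVP; the barrier is counted from the complex of the two partners; each number in a solvent rests on single points at the gas-phase geometries and is set against the gas phase; 0.5 kcal/mol or less counts as about the same. The calculation finds a barrier of 17.0 kcal/mol in the gas phase. The conductor-like model raises the barrier by 1.9 kcal/mol in acetonitrile and raises it by 1.0 kcal/mol in toluene. SMD raises the barrier by 1.5 kcal/mol in acetonitrile and raises it by 0.5 kcal/mol in toluene: the second counts as about the same as in the gas phase. Which of the two continuum models is used, the conductor-like one or SMD, moves the barrier by no more than 0.5 kcal/mol for either solvent.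

Charges are IAO charges. The labelled atoms are C3, S6 and O7 of the one partner and C8 and C1 of the other: C3-C8 and O7-C1 form between them, C3-S6 drops to a single bond and C8-C1 drops to a double bond. Signs aside, the labelled atoms bear 0.49 e less charge at the transition state than at the reactant end of the path. In every 100 steps computed alike whose labelled atoms bear over 0.10 e less charge, signs aside, at the transition state, acetonitrile in the conductor-like model lowers the barrier in 31, raises it in 34 and leaves it about the same in 35: this step belongs to the 34 with the higher barrier; in SMD acetonitrile raises this step's barrier. A basis as small as def2-SVP describes oxidised sulfur poorly. On the same geometries the more reliable ωB97M-V/def2-TZVP gives this step a gas-phase barrier of 25.9 kcal/mol.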